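`C=N[CH:5]([OH:2])[CH:1](C)[CH:6]=[O:7]`

What has to be made and broken in this step, and what does each reacting atom carry?

O7-H2 has to be made, and O2-H2 and C1-C5 have to be broken, in this step: `C=N[CH:5]([OH:2])[CH:1](C)[CH:6]=[O:7]>>C/[CH:1]=[CH:6]/[OH:7].C=N[CH:5]=[O:2]`. The steps classed with this one are steps that start from one molecule, taken from two public data sets and computed anew; they share one pattern of bonds with it: a hydrogen-oxygen bond forms, a carbon-carbon bond breaks, a hydrogen-oxygen bond breaks, a carbon-carbon single bond becomes a double bond, a carbon-oxygen single bond becomes a double bond and a carbon-oxygen double bond becomes a single bond. For the class it counts which bonds change and which of them share an atom, nothing else in the molecule; no member has more than 10 non-hydrogen atoms.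

The reactant, `C=N[CH:5]([OH:2])[CH:1](C)[CH:6]=[O:7]`, is one open chain. C5 carries the hydroxyl group made of O2 and H2, one hydrogen of its own, and a nitrogen that is doubly bonded to a methylene end. C1, its neighbour, carries a methyl group and one hydrogen. C6, joined to C1, is an aldehyde carbon, with one hydrogen and its double bond to O7. At the saddle point the reacting atoms form a ring of six atoms: O2, H2, O7, C6, C1 and C5. With C1-C5 gone, the chain is two molecules. One is the enol `C/[CH:1]=[CH:6]/[OH:7]`: C6-C1 rises to a double bond, C6-O7 drops to a single bond, and O7 now bears the former H2 as a hydroxyl group. The other is `C=N[CH:5]=[O:2]`: C5-O2 rises to a double bond, and C5 now bears O2, its hydrogen and the nitrogen.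

Counted from the minimum at the reactant end of the path: electronic energies, gas phase, geometries from B3LYP-D3(BJ)/def2-SVP throughout. Between M06-2X/def2-TZVP and ωB97M-V/def2-TZVP this step's barrier moves by +2.1 kcal/mol: from 33.0 kcal/mol to 35.1 kcal/mol. Over 36 steps of the class, computed alike, that change has a median of +1.7 kcal/mol; its middle eight tenths run from +0.9 kcal/mol to +2.2 kcal/mol: this step lies inside that span. What carries over to a next step computed alike is the barrier at M06-2X/def2-TZVP plus the class's median, with an allowance of 0.8 kcal/mol, as an estimate of the barrier at ωB97M-V/def2-TZVP: of the steps counted, eight of ten or more bear that out. Taken as it is, this step's barrier at M06-2X/def2-TZVP misses the one at ωB97M-V/def2-TZVP by 2.1 kcal/mol; the class's median added gives a sum of 34.7 kcal/mol, 0.4 kcal/mol away: within the allowance. This step is itself among the 36 steps counted.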